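Two bonds form and two bonds break in `CC(=O)c1ccc[nH:8][c:7]1=[O:1].[OH2:2]>>CC(=O)c1ccc[n:8][c:7]1[OH:1].[OH2:2]`: H8-O2 and O1-H2 form, H8-N8 and O2-H2 break. As drawn, from left to right, this step is a tautomerisation by a 1,3-proton shift over one relay molecule.

Partner A is `CC(=O)c1ccc[nH:8][c:7]1=[O:1]`, which bears O1, H8, C7 and N8, and partner B is `[OH2:2]`, which bears O2 and H2. The ring of partner A has six atoms. In that ring N8 carries H8, and C7, the neighbour of N8, carries O1 as a carbonyl oxygen. An acetyl group sits on the ring carbon that is the other neighbour of C7. In the drawn product C7-O1 drops to a single bond, O1 carries the former H2, and N8 has lost its hydrogen. Partner B comes out as a molecule of the same formula, with H8 in the place of H2. What is open is how the two hydrogens travel: does each move in a stage of its own, or do both shifts belong to one event?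

The transition state is the place to look next. How long are the four bonds there? The optimised structure has H8-O2 at 1.22 Å and O1-H2 at 1.19 Å and H8-N8 at 1.29 Å and O2-H2 at 1.25 Å at the transition state, and it carries a single imaginary frequency of 1572i cm-1.

How far has each bond come on its way from the reactant end to the product end? By bond order is meant the Wiberg bond order in the IAO basis, by charge the IAO charge, at B3LYP-D3(BJ)/ma-def2-SVP (with p functions on hydrogen). For the two bonds that form, the bond order of H8-O2 at the transition state, 0.42, and that of O1-H2, 0.45, are about the same. For the two bonds that break, the bond order of H8-N8 at the transition state, 0.46, and that of O2-H2, 0.42, are about the same. And the carbonyl? The ring carbon and its oxygen show C7-O1 with a bond order of 1.29 at the transition state.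

Where on the whole path does this structure lie? On average the four forming and breaking bonds stand at 54% of their change in bond order. The transition state is central.

Does the path pass through a stopping point between the two hydrogen shifts? Along the path the bonds change in one stage. For the pair that form, along the path O1-H2 and H8-O2 change together. For the pair that break, along the path O2-H2 and H8-N8 change together.

Two orbital pairings are open between the partners. Which of them has the narrower gap? The gap from the HOMO of partner A to the LUMO of partner B at B3LYP-D3(BJ)/ma-def2-SVP (with p functions on hydrogen), 7.8 eV, is larger than the gap from the HOMO of partner B to the LUMO of partner A at B3LYP-D3(BJ)/ma-def2-SVP (with p functions on hydrogen), 6.5 eV.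

How high is the climb to this structure? Barriers are counted from the complex of the two partners; unless something else is named they are given in electronic energy, in a conductor-like polarizable continuum model of water, at PBE0-D3(BJ)/def2-TZVP//B3LYP-D3(BJ)/ma-def2-SVP (with p functions on hydrogen); the geometries were optimised in that medium too. The calculation gives a barrier above the complex of the two partners, in electronic energy at PBE0-D3(BJ)/def2-TZVP//B3LYP-D3(BJ)/ma-def2-SVP (with p functions on hydrogen) in a conductor-like polarizable continuum model of water that comes to 14.5 kcal/mol.

What does it cost to bend each partner into its shape at the saddle point? The electronic distortion energy of partner A at B3LYP-D3(BJ)/ma-def2-SVP (with p functions on hydrogen) in a conductor-like polarizable continuum model of water, 26.9 kcal/mol, and that of partner B, 27.0 kcal/mol, are about the same. Set against that cost stands an electronic interaction energy of -43.4 kcal/mol between the two distorted partners at the transition state at B3LYP-D3(BJ)/ma-def2-SVP (with p functions on hydrogen) in a conductor-like polarizable continuum model of water.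

Where does the step end, with the former H2 on O1 and the former H8 on O2? The step closes with a reaction energy between the minima at the two ends of the path, in electronic energy at PBE0-D3(BJ)/def2-TZVP//B3LYP-D3(BJ)/ma-def2-SVP (with p functions on hydrogen) in a conductor-like polarizable continuum model of water that comes to 5.4 kcal/mol.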